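`C=[N:6]/C(N)=[CH:1]\[CH:8]=C`

C1 carries a vinyl group, of which C8 is the inner carbon, and N6 carries a doubly bonded methylene group: `C=[N:6]/C(N)=[CH:1]\[CH:8]=C>>[H]/[C-:1]=C(\N)[N+:6](=C)[CH:8]=C`. A carbon-nitrogen bond forms and a carbon-carbon bond breaks: this step and the other members of its class, steps that start from one molecule, taken from two public data sets and computed anew, share this pattern of bonds. The sorting looks at the changing bonds and at which of them share an atom, at nothing beyond in the molecule; the members hold up to 10 non-hydrogen atoms. The reactant is an open chain without a ring, with seven non-hydrogen atoms in all. Its terminal methylene group is joined by a double bond to N6, and N6 has no hydrogen. A single bond links N6 to a carbon that bears the amino group, and this carbon is joined by a double bond to C1. The amino-bearing carbon thus stands between N6 and C1. C1 bears one hydrogen and is linked by a single bond to C8. C8 also bears one hydrogen, and its double bond runs to the second terminal methylene group. C1-C8 breaks and C8-N6 forms in the same step, so the vinyl group passes from C1 to N6 across the amino-bearing carbon. The new C8-N6 bond gives N6 three carbon neighbours and a formal positive charge. C1, now bonded to one hydrogen and the amino-bearing carbon alone, bears a formal negative charge. Barriers from the minimum at the reactant end of the path, in electronic energy, in the gas phase, on geometries optimised at B3LYP-D3(BJ)/def2-SVP. This step's barrier is 85.3 kcal/mol at B3LYP-D3(BJ)/def2-SVP and 84.8 kcal/mol at ωB97M-V/def2-TZVP: it moves by -0.5 kcal/mol. In its class, 297 steps computed alike, the same change comes to -1.9 kcal/mol in the median and to between -5.2 kcal/mol and +5.7 kcal/mol in eight of ten: this step lies inside that span. The class's median move, -1.9 kcal/mol, is smaller than the allowance, so it is the allowance that counts; take the barrier at B3LYP-D3(BJ)/def2-SVP of a next step computed alike and add the median of its class; the barrier at ωB97M-V/def2-TZVP should lie within 7.6 kcal/mol of that: eight of ten or more of the counted steps lay inside. With nothing added this step's barriers at B3LYP-D3(BJ)/def2-SVP and at ωB97M-V/def2-TZVP lie 0.5 kcal/mol apart; the sum with the median, 83.4 kcal/mol, is 1.4 kcal/mol off, within the allowance; on this step the median added makes the miss larger, not smaller. The 297 steps counted include this step.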